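We start at the reactant end of the path, with both partners on the board and every bond still as drawn: `CC(C)[O-:8].C[CH2:9][S+:7](C)C>>CC(C)[O:8][CH2:9]C.C[S:7]C`. Let us read the left side slowly. The anion `CC(C)[O-:8]` carries its negative charge on O8, and O8 is bonded to a carbon that bears two methyl groups. The cation `C[CH2:9][S+:7](C)C` carries its positive charge on S7, and S7 holds three carbons: two methyl groups and the methylene carbon C9 of an ethyl group. C9 also carries a methyl group of its own. Now we read the right side. In `C[CH2:9][O:8]C(C)C` O8 and C9 are bonded, the oxygen carries no charge, and the carbon with the two methyl groups is still on O8. In `C[S:7]C` S7 is neutral and holds its two methyl groups. The charges on the left side cancel, and both molecules on the right side are neutral. So two bonds change, and both meet at C9: O8-C9 forms and C9-S7 breaks. Every other bond on the board stays as drawn.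

The step drawn here, read from left to right, is a bimolecular nucleophilic substitution at an onium salt by an anion.

From here on we keep our eyes on O8, C9 and S7. We want heights and bond orders along the path, and the board needs its conventions. For the heights, unless something else is named, barriers are counted from the complex of the two partners and given in electronic energy, in a conductor-like polarizable continuum model of acetonitrile, at B3LYP-D3(BJ)/ma-def2-SVP (with p functions on hydrogen); the geometries were optimised in that medium too. For the bonds, bond orders are Wiberg bond orders in the IAO basis and charges are IAO charges. The path has a single stage.

We mark a point on the path with a look at O8-C9 and C9-S7. The point at 4% of the stretch of the path in which the bonds change has an electronic energy at B3LYP-D3(BJ)/ma-def2-SVP (with p functions on hydrogen) in a conductor-like polarizable continuum model of acetonitrile of 10.1 kcal/mol above the complex of the two partners, with 2.54 Å for O8-C9 (bond order 0.07), 1.94 Å for C9-S7 (0.86).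

Now to what the drawing leaves open. How high is the barrier for this step? The climb comes out as a barrier that comes to 15.7 kcal/mol in electronic energy above the complex of the two partners at B3LYP-D3(BJ)/ma-def2-SVP (with p functions on hydrogen) in a conductor-like polarizable continuum model of acetonitrile. Beside it stands a barrier that comes to 20.8 kcal/mol in electronic energy above the complex of the two partners at ωB97M-V/def2-TZVP//B3LYP-D3(BJ)/ma-def2-SVP (with p functions on hydrogen) in a conductor-like polarizable continuum model of acetonitrile.

Where does the transition state lie? The transition state comes at 34% of the stretch of the path in which the bonds change. And in bond order, is that transition state early or late? At the transition state the two forming and breaking bonds stand, on average, at 35% of their change in bond order; under 40% counts as early and over 60% as late, so it is early; the per cent of the stretch measures something else, the place on the way.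

We go back to O8-C9 and C9-S7, now at that point of the path. The point at 34% of the stretch of the path in which the bonds change has an electronic energy at B3LYP-D3(BJ)/ma-def2-SVP (with p functions on hydrogen) in a conductor-like polarizable continuum model of acetonitrile of 15.7 kcal/mol above the complex of the two partners, with 2.25 Å for O8-C9 (bond order 0.28), 2.23 Å for C9-S7 (0.55).

The path goes on beyond the point at 34% of that stretch: the energy there is still 52.3 kcal/mol above the minimum at the product end of the path. The calculation finds a reaction energy that comes to -36.6 kcal/mol in electronic energy between the minima at the two ends of the path at B3LYP-D3(BJ)/ma-def2-SVP (with p functions on hydrogen) in a conductor-like polarizable continuum model of acetonitrile.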